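The forecaster had the structures and little else. It could see the drawing, the bonds that change, the level and the medium. It could see no number from the calculation. I start from the same drawing, so I write it down: `CO[B-:1](OC)([CH2:6]C#N)[O:5][OH:7]>>CO[B-:1](OC)([O:5][CH2:6]C#N)[OH:7]`.

The step drawn here, read from left to right, is a 1,2-shift of a carbon group from boron to oxygen in the hydroperoxide adduct of a boronic ester or a borane, the kind of step met in its oxidation.

I read the atoms. B1 carries two methoxy groups, the cyanomethyl carbon C6 and the peroxide oxygen O5. B1 also bears the formal negative charge. O5 is bonded to O7, and O7 carries a hydrogen. In the product, C6 is bonded to O5 and O7 is bonded to B1. Two bonds form: C6-O5 and B1-O7. Two bonds break: C6-B1 and O5-O7. That much is certain from the drawing.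

Now the forecast. The forecaster reasoned that the cyano group would pull electron density away from C6. It thought that this would make C6 a poorer migrating group than a plain alkyl. It expected the barrier to be higher than for a simple alkyl case. The forecaster concluded that the barrier should reflect that electron-poor carbon. The forecaster judged that the step would be strongly exothermic. It argued that this would pull the transition state toward the reactant side. It expected C6-B1 to be stretched beyond its normal length at the transition state, though the stretch should stay limited. It expected B1-O7 to be still long there, since the hydroxide oxygen should settle on boron once the oxygen-oxygen bond had largely broken. The forecaster concluded that the transition state would be early.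

I turn to the geometry. I begin at the reactant end: the computed structure has a C6-B1 distance of 1.68 Å at the reactant end of the path and an O5-O7 distance of 1.46 Å. Next I go to the saddle point of the path. The calculation finds a single imaginary frequency of 471i cm-1. O5-O7 makes up 56% of the stretching of the four forming and breaking bonds in the imaginary mode.

Now C6-B1. The optimised transition state has a C6-B1 distance of 2.19 Å at the transition state. The forecast of 1.95 Å for C6-B1 was 0.24 Å too short.

Now B1-O7. The path ends with a B1-O7 distance of 1.46 Å at the product end of the path, and the saddle point has a B1-O7 distance of 2.49 Å at the transition state. The forecast of 2.45 Å for B1-O7 was 0.04 Å too short, which counts as a hit.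

Two bonds remain, and I note them both. The geometry also holds a C6-O5 distance of 2.16 Å and an O5-O7 distance of 1.83 Å.

Energies come next, and I fix the convention: unless something else is named, an energy here is an electronic energy at ωB97M-V/def2-TZVP on geometries from B3LYP-D3(BJ)/ma-def2-SVP (with p functions on hydrogen) in a conductor-like polarizable continuum model of water, and a barrier is counted from the minimum at the reactant end of the path; the geometries were optimised in that medium too. I place the two ends of the path. The step comes with a -72.1 kcal/mol reaction energy in electronic energy between the minima at the two ends of the path at ωB97M-V/def2-TZVP//B3LYP-D3(BJ)/ma-def2-SVP (with p functions on hydrogen) in a conductor-like polarizable continuum model of water.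

How high is the climb? The calculation gives a barrier of 34.5 kcal/mol in electronic energy above the minimum at the reactant end of the path at ωB97M-V/def2-TZVP//B3LYP-D3(BJ)/ma-def2-SVP (with p functions on hydrogen) in a conductor-like polarizable continuum model of water. The blind forecast of 21.0 kcal/mol for the barrier in electronic energy above the minimum at the reactant end of the path at ωB97M-V/def2-TZVP//B3LYP-D3(BJ)/ma-def2-SVP (with p functions on hydrogen) in a conductor-like polarizable continuum model of water was 13.5 kcal/mol too low.

One question remains, and I need a measure for it. By bond order is meant the Wiberg bond order in the IAO basis, by charge the IAO charge, at B3LYP-D3(BJ)/ma-def2-SVP (with p functions on hydrogen).

I look at O7, the atom that parts from O5. The reactant end has O7 with a charge of -0.45 e at the reactant end of the path, and the saddle point has O7 with a charge of -0.70 e at the transition state.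

What shape does the path have? The path runs in two stages through a single transition state, with no minimum between them. Along the path C6-O5 lags behind C6-B1.

How far has each bond come? The forming bonds show a bond order of 0.28 for C6-O5 at the transition state and a bond order of 0.04 for B1-O7. The breaking bonds stand at a bond order of 0.25 for C6-B1 and a bond order of 0.55 for O5-O7.

I put these on a common scale. C6-B1 has made 69% of its change in bond order, and O5-O7 has made 46% of its change in bond order. C6-O5 has made 27% of its change in bond order, and B1-O7 has made 3% of its change in bond order. The four forming and breaking bonds have made 36% of their change in bond order on average. The blind forecast that the transition state would be early holds: the transition state is early.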